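`O=c1o[cH:5][cH:6][cH:4][c:3]1F.c1csc([C:8]#[CH:1])c1>>O=C1O[C@H:5]2[CH:6]=[CH:4][C@:3]1(F)[C:8](c1cccs1)=[CH:1]2`

`O=c1o[cH:5][cH:6][cH:4][c:3]1F.[CH:8]#[CH:1]>>O=C1O[C@H:5]2[CH:6]=[CH:4][C@:3]1(F)[CH:8]=[CH:1]2`

Each of the two reactions drawn here, read from left to right, is a Diels-Alder reaction of a 2-pyrone with an alkyne.

The two structures differ at one position, the group on C8: in the 2-thienyl member it is a thiophene ring, bonded through the carbon next to its sulfur atom, and in the hydrogen member it is a hydrogen atom. The alkyne end C1 carries a hydrogen atom in both members. The other partner is the same molecule in both reactions, a six-membered unsaturated lactone. Its ring runs from the carbonyl carbon through the ring oxygen to C5, then C6, C4 and C3, and back to the carbonyl carbon. A fluorine atom is on C3.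

In both reactions, two bonds form: C3-C8 and C5-C1. None of the drawn bonds breaks. C3-C4 and C6-C5 drop to single bonds, C4-C6 rises to a double bond, and C8-C1, a triple bond in the reactant, becomes a double bond. The changed group is therefore on an atom that gains a bond, and C8 is a reacting atom in both members.

Each product is a bridged bicycle in which C3 and C5 are the bridgehead atoms. Three two-atom bridges link them: the lactone unit, C4-C6 and C8-C1. The lactone unit remains in the product, and the fluorine atom remains on C3.

No structure is optimised anew for the other kind of energy: geometries and harmonic frequencies are those of B3LYP-D3(BJ)/def2-SVP; gaps of 1.0 kcal/mol or less are left uncalled; the barriers are given at B3LYP-D3(BJ)/def2-SVP, in the gas phase, all of them; for either member a barrier is the height above the separated molecules; a free energy here means 298.15 K and an ideal gas at 1 atm for every molecule; two freely moving molecules have become one body at the saddle point, which trades translation and rotation for vibration, and the free energy counts this trade where the electronic energy does not.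

In electronic energy the barrier is 13.7 kcal/mol for the 2-thienyl member and 17.4 kcal/mol for the hydrogen member, a gap of 3.7 kcal/mol with the 2-thienyl member as the lower.

The 2-thienyl member comes to a barrier of 27.1 kcal/mol in free energy, the hydrogen member to one of 28.9 kcal/mol: the 2-thienyl member has the lower barrier, by 1.8 kcal/mol.

Going from electronic energy to free energy, the barrier of the 2-thienyl member moves by +13.4 kcal/mol, that of the hydrogen member by +11.5 kcal/mol; with its sign, as the hydrogen member's barrier less the 2-thienyl member's, the gap reads +3.7 kcal/mol and then +1.8 kcal/mol: a move of 1.9 kcal/mol.

For the 533 pairs counted in this class, which 315 reactions make up, 13.3 kcal/mol is the median size of a barrier's move and 0.6 kcal/mol that of a gap's; eight of ten gaps move by 1.9 kcal/mol or less; counted over the 344 pairs whose gap is called in electronic energy: the same order in free energy in 265, the other order in 4, too close to call in 75; the count takes in this pair too.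

Turning to a further pair of the class, the gap in free energy is usually found within 1.9 kcal/mol of the gap in electronic energy; a single barrier is another matter: its median move, 13.3 kcal/mol, is at least twice the gap's, 0.6 kcal/mol; the 1.9 kcal/mol comes from the spread of the gaps' moves and says nothing of the error of the harmonic treatment.

This pair's gap moves by 1.9 kcal/mol, within the allowance of 1.9 kcal/mol; the 2-thienyl member has the lower barrier in electronic energy and in free energy alike: the order holds.

How often such an estimate holds was counted on some computed cases of the class; for further cases it may hold less often.

On the same geometries the more reliable ωB97M-V/def2-TZVP gives electronic barriers of 21.3 kcal/mol for the 2-thienyl member and 21.3 kcal/mol for the hydrogen member. By those values the two barriers are too close to rank. In free energy, by the same corrections as above, they become 34.7 kcal/mol for the 2-thienyl member and 32.8 kcal/mol for the hydrogen member, so there the hydrogen member has the lower barrier, the reverse of the order found above.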